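Study note on one step, as drawn: `N(c1cc(c(cc1Cl)S(=O)(Nc1nccs1)=O)F)C[C@]1(C)CCC[N:4]1CCC[CH2:7][Br:5]>>s1c(ncc1)NS(=O)(c1cc(Cl)c(NC[C@]2([N+:4]3(CCC2)[CH2:7]CCC3)C)cc1F)=O.[Br-:5]`. The forecaster reasoned that N4 would attack C7 from the back and expel bromide. The drawing shows a cyclisation in which an amine displaces bromide from its own chain. Reading the drawing: C7 is the terminal carbon of the four-carbon chain on N4 and carries Br5. N4-C7 forms and C7-Br5 breaks. The reactant has one five-membered ring holding N4, and the product has two that share one atom. The reactant is neutral; the products are a cation with a formal plus charge on N4 and a bromide anion.

So how high, and how stretched? The forecaster argued that a neutral molecule falling apart into a cation and an anion would separate charge, and that this should weigh on the barrier in the gas phase. It reasoned that the tether would need to freeze only a few rotations, so the entropy penalty should be far smaller than for two separate molecules. The forecaster judged that the quaternary carbon next to N4 would make it a somewhat hindered nucleophile. The forecaster also reasoned that the flexible molecule might bring the sulfonamide hydrogen or the aniline hydrogen near the departing bromide. That contact should help, and the electron-poor aryl ring might add weak electrostatic support. All this should lower the barrier below that of a bare system and should leave the cost of charge separation in place. For the geometry the forecaster expected C7-Br5 to be strongly stretched at the transition state. It expected N4-C7 to be fairly short there, since the system should need substantial bond formation to make up for expelling the anion.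

Behind both energies and geometries stands OrbMol v2 (a neural network potential). The zero is the path's first minimum, with gas-phase free energy (Grimme's treatment of low modes, at 298 K and 1 atm). The step comes with a barrier of 27.8 kcal/mol. The blind forecast of 24.0 kcal/mol for the barrier lies 3.8 kcal/mol under the calculated value. Next comes a reaction energy of 2.2 kcal/mol, between the two end minima, with the products together as an ion pair. The barrier is that of a single initial conformer.

On to the bonds. Wiberg bond orders come from GFN2-xTB. The optimised structure shows N4-C7 with a bond order of 0.37 at the saddle and C7-Br5 with a bond order of 0.50.

Now the lengths, with the new bond N4-C7 taken up next. The calculation finds N4-C7 measuring 1.53 Å at the path's end and N4-C7 at 2.01 Å at the transition state. The guess of 2.05 Å for N4-C7 is 0.04 Å longer than the calculated value. Then C7-Br5. The optimised geometries give a C7-Br5 separation of 1.95 Å at the start of the path and C7-Br5 at 2.56 Å in the transition structure. The forecast of 2.55 Å for C7-Br5 is 0.01 Å shorter than the calculated value. The potential was trained to match ωB97M-V/def2-TZVPD. The uphill reaction energy belongs to the gas phase. A polar solvent stabilises the ammonium and bromide ions, and there such a ring closure runs downhill.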